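`C[C:5]1(C)[CH2:3][O:9][CH:8]1O`

Which bonds have to be made and broken among C5-C3, C8-O9, C5-C8 and C3-O9 in `C[C:5]1(C)[CH2:3][O:9][CH:8]1O>>C[C:5](C)=[CH:8]O.[O:9]=[CH2:3]`? In this step a carbon-carbon bond breaks, a carbon-oxygen bond breaks, a carbon-carbon single bond becomes a double bond and a carbon-oxygen single bond becomes a double bond; the steps of its class, steps that start from one molecule, taken from two public data sets and computed anew, all share this pattern of bonds between the same elements. The sorting looks at the changing bonds and at which of them share an atom, at nothing beyond in the molecule; the members hold up to 9 non-hydrogen atoms.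

What are you looking at on the left? The reactant `C[C:5]1(C)[CH2:3][O:9][CH:8]1O` is an oxetane, a four-membered ring of C5, C3, O9 and C8. C5 carries two methyl groups, and C3 is a methylene carbon with two hydrogens. C8 carries a hydroxyl group and one hydrogen, and O9 is the ring oxygen, joined to C3 and C8. Where does the ring give way? C5-C3 breaks and C8-O9 breaks, and these are two ring bonds that lie opposite each other. Cut them and you have two fragments, one holding C5 and C8, the other holding C3 and O9. One molecule goes in, and two come out. At the saddle point the reacting atoms form a ring of four atoms. What is new on the right? C5-C8 rises to a double bond in the enol `C[C:5](C)=[CH:8]O`, where C5 bears the two methyl groups and C8 the hydroxyl group. C3-O9 rises to a double bond in formaldehyde, `[O:9]=[CH2:3]`.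

Barriers from the minimum at the reactant end of the path, in electronic energy, in the gas phase, on geometries optimised at B3LYP-D3(BJ)/def2-SVP. Between M06-2X/def2-TZVP and ωB97M-V/def2-TZVP this step's barrier moves by -0.8 kcal/mol: from 60.8 kcal/mol to 60.0 kcal/mol. In its class, 99 steps computed alike, the same change comes to -0.9 kcal/mol in the median and to between -1.5 kcal/mol and +0.7 kcal/mol in eight of ten: this step lies inside that span. The class moves by -0.9 kcal/mol in the median, by less than its allowance; on a single step the median may help or not; for a next step computed alike expect the barrier at ωB97M-V/def2-TZVP within 1.6 kcal/mol of its barrier at M06-2X/def2-TZVP plus the class's median: of the steps counted, eight of ten or more bear that out. With nothing added this step's barriers at M06-2X/def2-TZVP and at ωB97M-V/def2-TZVP lie 0.8 kcal/mol apart; adding the median gives 59.9 kcal/mol and leaves 0.1 kcal/mol: within the allowance. This step is one of the 99 steps counted.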